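Which groups sit at the reacting atoms? In `C#C[C:6](=[O:7])[NH:4][C:8](C)(C)[CH2:1][OH:5]` the carbonyl carbon C6 bears an ethynyl group and the amide nitrogen N4, which carries one hydrogen. On the other side of N4 stands C8, with two methyl groups and the methylene carbon C1, and C1 ends in the hydroxyl group O5-H5. The step as drawn is `C#C[C:6](=[O:7])[NH:4][C:8](C)(C)[CH2:1][OH:5]>>C#C[C:6]1([OH:7])[NH:4][C:8]1(C)C.[O:5]=[CH2:1]`.

Sorted by what happens to the bonds, this step stands with steps that start from one molecule, from two public data sets, recomputed alike, in which likewise a carbon-carbon bond forms, a hydrogen-oxygen bond forms, a carbon-carbon bond breaks, a hydrogen-oxygen bond breaks, a carbon-oxygen single bond becomes a double bond and a carbon-oxygen double bond becomes a single bond. For the class it counts which bonds change and which of them share an atom, nothing else in the molecule; no member has more than 10 non-hydrogen atoms.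

How are the reacting atoms linked in the reactant? C6 and C8 are the two neighbours of N4, and no bond joins them. The oxygens O7 and O5 stand at the two ends of the chain through C6, N4, C8 and C1, five bonds apart.

What leaves the molecule? C8-C1 breaks, and the O5-H5 bond breaks in the same step. C1 and O5 depart as formaldehyde, `[CH2:1]=[O:5]`, in which C1-O5 rises to a double bond.

Which atoms take up C8 and H5? C8-C6 forms, and O7-H5 forms on the carbonyl oxygen, whose bond C6-O7 drops to a single bond.

What is new in the product `C#C[C:6]1([OH:7])[NH:4][C:8]1(C)C`? It holds a three-membered ring of C6, N4 and C8, and C6 now bears a hydroxyl group beside the ethynyl group.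

What shape do the reacting atoms take at the saddle point? Six of the seven named atoms form a ring there, and the other labelled atom lies outside it.

Geometries from B3LYP-D3(BJ)/def2-SVP; on them electronic energies in the gas phase, barriers from the minimum at the reactant end of the path. The barrier of this step: 79.5 kcal/mol at B3LYP-D3(BJ)/def2-SVP; 82.5 kcal/mol at ωB97M-V/def2-TZVP; the move, +3.0 kcal/mol. Among the 178 steps of its class computed alike the median move is +4.3 kcal/mol; between +1.9 kcal/mol and +7.0 kcal/mol lie eight of ten: this step lies inside that span. For a next step of this class computed alike: add the class's median to the barrier at B3LYP-D3(BJ)/def2-SVP and allow for 2.7 kcal/mol: in eight of ten or more of these steps the sum lay that near the barrier at ωB97M-V/def2-TZVP. If nothing is added, this step's barrier at B3LYP-D3(BJ)/def2-SVP is 3.0 kcal/mol off the one at ωB97M-V/def2-TZVP; adding the median gives 83.8 kcal/mol and leaves 1.3 kcal/mol: within the allowance. This step is itself among the 178 steps counted.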